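Begin with what the forecaster could see: the two structures, the bonds that change, the level and the medium. It could see no number from the calculation, neither an energy nor a length nor a bond order. Here is the step as drawn: `Clc1ccc([CH:7]=[N+:9]=[N-:1])cc1.NC(=O)[CH:2]=[CH2:3]>>NC(=O)[C@@H:2]1[N:1]=[N:9][C@H:7](c2ccc(Cl)cc2)[CH2:3]1`. The step drawn here, read from left to right, is a 1,3-dipolar cycloaddition of a diazo compound to an alkene. Partner A is `[N-:1]=[N+:9]=[CH:7]c1ccc(Cl)cc1`, which bears N1, C7 and N9, and partner B is `[CH2:3]=[CH:2]C(N)=O`, which bears C2 and C3.

Read the labels with me. C7 carries the chlorophenyl ring, and C2 carries the amide group. Which bonds have to change? C7-C3 forms, N1-C2 forms, and you can count the new ring of five atoms in the product: C2, N1, N9, C7 and C3. In the drawing, C7-N9 drops to a single bond, and C3-C2 drops to a single bond.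

What would someone expect from this drawing alone? The forecaster reasoned that C7 carried the nucleophilic end of the dipole. It reasoned that the amide carbonyl pulled density out of the double bond and that C3 was left electron-poor. The forecaster expected C7 to reach for C3 and N1 to pair with C2.

How high should the climb be? The forecaster thought the chlorophenyl group would make the dipole somewhat less reactive. It thought the amide group would offset that loss. It reasoned that the s-cis arrangement would keep the carbonyl conjugated with the alkene. The forecaster guessed a barrier from these considerations.

What about the two forming bonds? The forecaster reasoned that the nucleophilic carbon should lead the attack. It expected both distances to stay long, with N1-C2 the longer of the two.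

And the look of the transition state? The forecaster reasoned that the reaction should release energy and that much of the rehybridization should come after the saddle point. It concluded that the transition state should be early.

Now turn to the calculation. How long is the new carbon-carbon bond at the saddle point? The optimised structure has C7-C3 measuring 2.15 Å at the transition state. The forecast of 2.22 Å for C7-C3 turned out 0.07 Å too long, which counts as a hit. And the new carbon-nitrogen bond? The same structure has N1-C2 measuring 2.36 Å. The forecast of 2.62 Å for N1-C2 turned out 0.26 Å too long. For scale, the finished ring has C7-C3 measuring 1.54 Å at the product end of the path and N1-C2 measuring 1.49 Å.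

How far have the bonds come? You need a yardstick for that: by bond order is meant the Wiberg bond order in the IAO basis, by charge the IAO charge, at B3LYP-D3(BJ)/def2-SVP. The saddle point carries C7-C3 with a bond order of 0.40 at the transition state and N1-C2 with a bond order of 0.25. Among the bonds already present you find C7-N9 with a bond order of 1.22, C3-C2 with a bond order of 1.53 and N1-N9 with a bond order of 2.32. C7-C3 stands at 40% of its change in bond order, and N1-C2 stands at 25% of its change in bond order. On average the two forming bonds stand at 32% of their change in bond order. The blind forecast that the transition state would be early holds: the saddle point is early.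

Does charge pass between the partners? Partner A has given up 0.13 e of charge at the transition state, and partner B has taken up 0.13 e of charge at the transition state.

That leaves the energies. Here the level is ωB97M-V/def2-TZVP//B3LYP-D3(BJ)/def2-SVP in the gas phase, energies are told in electronic energy with zero-point energy and a barrier is measured from the separated molecules, save where something else is named. How do the frontier orbitals line up? Partner A has the HOMO of partner A at -5.7 eV at B3LYP-D3(BJ)/def2-SVP and the LUMO of partner A at -1.8 eV at B3LYP-D3(BJ)/def2-SVP. Partner B has the HOMO of partner B at -6.9 eV at B3LYP-D3(BJ)/def2-SVP and the LUMO of partner B at -1.0 eV at B3LYP-D3(BJ)/def2-SVP. The gap from the HOMO of partner B to the LUMO of partner A at B3LYP-D3(BJ)/def2-SVP, 5.1 eV, is larger than the gap from the HOMO of partner A to the LUMO of partner B at B3LYP-D3(BJ)/def2-SVP, 4.7 eV.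

What does it cost to bend the partners into shape? The electronic distortion energy of partner B at B3LYP-D3(BJ)/def2-SVP in the gas phase, 6.7 kcal/mol, is smaller than that of partner A, 19.1 kcal/mol. The 19.1 kcal/mol of electronic energy to distort partner A, the 6.7 kcal/mol of electronic energy to distort partner B and the electronic interaction energy of -21.2 kcal/mol between them add up to the barrier of 4.6 kcal/mol in electronic energy above the separated molecules at B3LYP-D3(BJ)/def2-SVP in the gas phase.

What happens once you surround the pair with a continuum? At B3LYP-D3(BJ)/def2-SVP, in electronic energy, the SMD (solvation model based on density) continuum model of toluene in place of the gas phase raises the barrier, counted from the separated molecules, by 1.6 kcal/mol. At B3LYP-D3(BJ)/def2-SVP, in electronic energy, the SMD (solvation model based on density) continuum model of acetonitrile in place of the gas phase raises the barrier, counted from the separated molecules, by 2.3 kcal/mol.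

And the balance between the two ends of the step? The calculation gives a reaction energy of -33.1 kcal/mol between the separate, relaxed molecules of the two sides, in electronic energy with zero-point energy at ωB97M-V/def2-TZVP//B3LYP-D3(BJ)/def2-SVP in the gas phase.

Now the climb itself, method by method. Keeping the structures of the saddle point and of the minima on both sides as B3LYP-D3(BJ)/def2-SVP gave them, the barrier in electronic energy with zero-point energy above the separated molecules in the gas phase is 6.1 kcal/mol at B3LYP-D3(BJ)/def2-SVP, 7.9 kcal/mol at M06-2X/6-31G(d), 11.8 kcal/mol at M06-2X/def2-TZVP, 9.1 kcal/mol at ωB97X-D/def2-SVP and 9.9 kcal/mol at ωB97M-V/def2-TZVP. The blind forecast of 12.0 kcal/mol for the barrier in electronic energy with zero-point energy above the separated molecules at ωB97M-V/def2-TZVP//B3LYP-D3(BJ)/def2-SVP in the gas phase turned out 2.1 kcal/mol too high.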